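Which bonds have to be made and broken in `C=C/[CH:5]=[CH:3]\[CH:1]=[CH:9]/[CH2:7]C(OC)OC>>C=C[CH2:5]/[CH:3]=[CH:1]\[CH:9]=[CH:7]\C(OC)OC`, and between which named atoms? The step drawn here, read from left to right, is a [1,5]-sigmatropic hydrogen shift. You need one bond made and one broken: H7-C5 forms and H7-C7 breaks. What is the reactant? Read it along the chain from the left. It opens with a vinyl group, whose inner carbon is bonded to C5. C5 bears one hydrogen and a double bond to C3. C3 is joined by a single bond to C1, C1 carries a double bond to C9, and C9 is joined by a single bond to C7. You have three carbon-carbon double bonds alternating with single bonds, in an open chain. Both inner double bonds, C3-C5 and C9-C1, are drawn cis. What sits on C7? Three things besides C9: H7, a second hydrogen, and a carbon that bears one hydrogen and two methoxy groups. Which atoms link the two ends of the shift? Count from C7: C9, C1, C3, then C5, five carbons in a row, with H7 on one end. What has to happen to the bonds in between? C3-C5 drops to a single bond, C1-C3 rises to a double bond, C9-C1 drops to a single bond, and C7-C9 rises to a double bond. And the product, `C=C[CH2:5]/[CH:3]=[CH:1]\[CH:9]=[CH:7]\C(OC)OC`? What is new in it is a pair of double bonds, C1-C3 and C7-C9, linked by C9-C1. C5 is now a methylene carbon that bears the former H7, a second hydrogen, the vinyl group and C3, and C7 bears one hydrogen and the carbon with the two methoxy groups. Counted from the reactant at its lowest located minimum; in this class one molecule passes through the saddle point; all at B3LYP-D3(BJ)/def2-SVP in the gas phase, the geometries and harmonic frequencies too. Vibrations keep half a quantum each even at absolute zero: the zero-point energy; its change on the way to the saddle point goes into the barrier. 39.3 kcal/mol in electronic energy, 35.8 kcal/mol with zero-point energy: a correction of -3.5 kcal/mol. Over 610 counted reactions of the class: a median of -3.0 kcal/mol, -3.5 kcal/mol to -2.4 kcal/mol for four in five. What to try on a further reaction of the class: take off 3.0 kcal/mol, allow a margin of 0.6 kcal/mol; at least four cases in five stayed inside that. For this reaction the median correction gives 36.3 kcal/mol, the computed barrier 35.8 kcal/mol: a gap of 0.5 kcal/mol, inside the margin.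

How often such an estimate holds was counted on some computed cases of the class; for further cases it may hold less often.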